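The diene `C/[CH:4]=[CH:7]/[CH:6]=[CH:5]/OC` carries a methoxy group on C5 and a methyl group on C4, the two ends of its four-carbon chain C5, C6, C7, C4. The alkene `O=C/[CH:2]=[CH:1]/Cl` carries an aldehyde group on C2 and a chlorine atom on C1. In the product `CO[C@H:5]1[CH:6]=[CH:7][C@@H:4](C)[C@@H:1](Cl)[C@@H:2]1C=O` these four substituted carbons stand next to one another in a six-membered ring. C4-C1 forms and C5-C2 forms. C7-C6 rises to a double bond, while C4-C7, C6-C5 and C1-C2 each drop to a single bond.

From these structures the forecaster expected one cyclic shift of six electrons, without an intermediate. The forecaster reasoned that the methoxy group makes the diene a donor and that the aldehyde group makes the alkene an acceptor. It reasoned that the bonds to be made join the donor end to the acceptor end, which should ease the climb. The chlorine atom was expected to help by pulling density from the alkene, although its place beside the methyl group might cost something. The exo approach should, in the forecaster's view, lie somewhat above the best one. For the reaction energy the forecaster argued that two pi bonds traded for two sigma bonds should release much energy, and that lost conjugation and four neighbouring substituents should trim it.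

A convention comes before any value: energies are given in electronic energy at ωB97M-V/def2-TZVP//B3LYP-D3(BJ)/def2-SVP in the gas phase, unless something else is named, and a barrier is counted from the separated molecules. For the exo saddle point, with the aldehyde group s-cis to the C1-C2 double bond, the calculation gives a barrier in electronic energy above the separated molecules at ωB97M-V/def2-TZVP//B3LYP-D3(BJ)/def2-SVP in the gas phase that comes to 15.8 kcal/mol. On the height of the climb, the blind forecast of 17.0 kcal/mol for the barrier in electronic energy above the separated molecules at ωB97M-V/def2-TZVP//B3LYP-D3(BJ)/def2-SVP in the gas phase was 1.2 kcal/mol too high, which counts as a hit. The product side is described by a reaction energy in electronic energy between the separate, relaxed molecules of the two sides at ωB97M-V/def2-TZVP//B3LYP-D3(BJ)/def2-SVP in the gas phase that comes to -39.7 kcal/mol. The blind forecast of -38.0 kcal/mol for the reaction energy in electronic energy between the separate, relaxed molecules of the two sides at ωB97M-V/def2-TZVP//B3LYP-D3(BJ)/def2-SVP in the gas phase was 1.7 kcal/mol too high, which counts as a hit.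

The same saddle point can be quoted in other kinds of energy. With the vibrational ground level included one finds a barrier in electronic energy with zero-point energy above the separated molecules at ωB97M-V/def2-TZVP//B3LYP-D3(BJ)/def2-SVP in the gas phase that comes to 17.6 kcal/mol. Next stands a barrier in enthalpy above the separated molecules at ωB97M-V/def2-TZVP//B3LYP-D3(BJ)/def2-SVP in the gas phase that comes to 16.8 kcal/mol. The harmonic treatment then yields a barrier in free energy (harmonic, 1 atm) above the separated molecules at ωB97M-V/def2-TZVP//B3LYP-D3(BJ)/def2-SVP in the gas phase that comes to 31.1 kcal/mol. In the treatment of low modes after Grimme, the entropy of each vibration lies between that of a harmonic oscillator and that of a free rotor, closer to the rotor the softer the vibration, while zero-point energy and enthalpy stay harmonic. Treated in this way, the step has a barrier in free energy (low modes after Grimme, 1 atm) above the separated molecules at ωB97M-V/def2-TZVP//B3LYP-D3(BJ)/def2-SVP in the gas phase that comes to 31.6 kcal/mol. With the other standard state, the harmonic value is a barrier in free energy (harmonic, 1 M) above the separated molecules at ωB97M-V/def2-TZVP//B3LYP-D3(BJ)/def2-SVP in the gas phase that comes to 29.2 kcal/mol, and its counterpart is a barrier in free energy (low modes after Grimme, 1 M) above the separated molecules at ωB97M-V/def2-TZVP//B3LYP-D3(BJ)/def2-SVP in the gas phase that comes to 29.7 kcal/mol.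

The level of theory is the next variable: keeping the structures of the saddle point and of the minima on both sides as B3LYP-D3(BJ)/def2-SVP gave them, the barrier in electronic energy above the separated molecules in the gas phase is 8.5 kcal/mol at B3LYP-D3(BJ)/def2-SVP, 20.1 kcal/mol at B3LYP/6-31G(d), 13.2 kcal/mol at B3LYP-D3(BJ)/def2-TZVP, 15.5 kcal/mol at M06-2X/def2-TZVP and 15.8 kcal/mol at ωB97M-V/def2-TZVP. Among the shifts, set against B3LYP-D3(BJ)/def2-SVP, B3LYP/6-31G(d)//B3LYP-D3(BJ)/def2-SVP raises the barrier, counted from the separated molecules, by 11.6 kcal/mol, both in electronic energy in the gas phase. The medium comes last: going from the gas phase to the SMD (solvation model based on density) continuum model of toluene at B3LYP-D3(BJ)/def2-SVP, in electronic energy, moves the barrier, counted from the separated molecules, by 0.7 kcal/mol, which counts as about the same. For the polar solvent, going from the gas phase to the SMD (solvation model based on density) continuum model of acetonitrile at B3LYP-D3(BJ)/def2-SVP, in electronic energy, moves the barrier, counted from the separated molecules, by 0.5 kcal/mol, which counts as about the same.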